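`C[CH2:1][OH:5].CC(C)(CC#N)[CH:8]=[O:6]>>C[CH:1]=[O:5].CC(C)(CC#N)[CH2:8][OH:6]`

`C[CH2:1][OH:5].COCC(C)(C)[CH:8]=[O:6]>>C[CH:1]=[O:5].COCC(C)(C)[CH2:8][OH:6]`

Read from left to right, both reactions drawn here are of one class: each is an uncatalysed transfer of two hydrogens from an alcohol to a carbonyl group.

The single change between the two structures lies in the aldehyde: the cyanomethyl member carries a cyanomethyl group where the methoxymethyl member carries a methoxymethyl group. Each aldehyde has its carbonyl carbon C8, bearing one hydrogen and double-bonded to O6, joined to a quaternary carbon. That carbon also holds two methyl groups and the changed group. The changed group thus stands on the atom next to C8: it sits on no atom that gains or loses a bond, and its methylene carbon lies two bonds from C8. The partner in both members is ethanol, whose C1 bears H1 and O5, and whose O5 bears H5. In both members, H1-C1 breaks and H1-C8 forms, so H1 passes from carbon to carbon. O5-H5 breaks and H5-O6 forms, so H5 passes from oxygen to oxygen. C1-O5 rises to a double bond, and C8-O6 drops to a single bond. The ethanol becomes acetaldehyde. The aldehyde becomes a primary alcohol in which C8 bears the former H1 and O6 bears the former H5, with the quaternary carbon and the changed group as drawn in the reactant.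

The two barriers have the same kind of zero: the separated molecules; the geometries come from B3LYP-D3(BJ)/def2-SVP for both levels; the numbers compared are electronic energies in the gas phase; which barrier is the lower is said only for gaps over 1.0 kcal/mol. The cyanomethyl member comes to a barrier of 24.7 kcal/mol at M06-2X/def2-TZVP, the methoxymethyl member to one of 23.7 kcal/mol; at 1.0 kcal/mol apart the two are too close to call. For the cyanomethyl member the barrier at ωB97M-V/def2-TZVP is 26.2 kcal/mol, for the methoxymethyl member it is 25.0 kcal/mol; the methoxymethyl member's is the lower by 1.2 kcal/mol. The cyanomethyl member's barrier moves by +1.5 kcal/mol from M06-2X/def2-TZVP to ωB97M-V/def2-TZVP, the methoxymethyl member's by +1.3 kcal/mol: the gap (the methoxymethyl member's barrier less the cyanomethyl member's) goes from -1.0 kcal/mol to -1.2 kcal/mol and so moves by 0.2 kcal/mol. Across 257 counted pairs of 234 reactions in this class, the sizes of the moves have these medians: 1.3 kcal/mol for a barrier, 0.2 kcal/mol for a gap; for eight of ten gaps the move is 0.3 kcal/mol or less; taken over the 128 pairs whose gap is called at M06-2X/def2-TZVP: the same order at ωB97M-V/def2-TZVP in 116, the other order in none, too close to call in 12; this pair is among those counted. As for a further pair of this class, carry the gap over from M06-2X/def2-TZVP to ωB97M-V/def2-TZVP unchanged and allow 0.3 kcal/mol, which covers eight cases of ten; against a gap's 0.2 kcal/mol, a barrier's own median move is 1.3 kcal/mol: twice as much or more; what is counted is what the change of level does to a pair's gap, not the error of either level. With 0.2 kcal/mol, the move of this pair's gap lies within the allowance of 0.3 kcal/mol; at M06-2X/def2-TZVP the two are too close to call; at ωB97M-V/def2-TZVP the methoxymethyl member has the lower barrier.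

How often such an estimate holds was counted on some computed cases of the class; for further cases it may hold less often.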